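Note to self, for the hydroboration file. Groups on the reacting atoms, as drawn in `CC(C)(C(F)(F)F)[C:2]#[CH:1].C1CO[BH:5]O1>>CC(C)(C(F)(F)F)[C:2](=[CH2:1])[B:5]1OCCO1`: the alkyne end C1 carries one hydrogen, and its partner C2 carries a quaternary carbon with two methyl groups and a trifluoromethyl group. The fluorines stand on the carbon attached to that quaternary carbon, two bonds away from C2. The other molecule is a five-membered ring of one boron, two oxygens and two methylene carbons. Its boron, B5, carries H5 and the two ring oxygens. As drawn, from left to right, this step is a hydroboration of an alkyne by a free monomeric borane, boron and hydrogen adding to one side over four centres. Two bonds form and one breaks. Boron bonds to the internal alkyne carbon, the one next to the quaternary carbon: C2-B5 forms. The hydrogen from boron bonds to the terminal carbon: C1-H5 forms. B5-H5 breaks. C2-C1 is drawn as a triple bond in the alkyne and as a double bond in the product. In the product, C2 bears the boron ring and the quaternary carbon, and C1 bears two hydrogens, one of them the former H5. Both barriers count from the separated molecules, at B3LYP-D3(BJ)/def2-SVP in the gas phase, with geometries and harmonic frequencies of that level; in this class two molecules meet at the saddle point. At absolute zero the vibrations still hold energy, the zero-point energy; its change up to the saddle point corrects the electronic barrier. In electronic energy the barrier is 29.6 kcal/mol, with zero-point energy 29.7 kcal/mol: this step's correction comes to +0.1 kcal/mol. Counted over 76 of the class's steps, the correction has a median of +1.8 kcal/mol; the middle four fifths reach from +0.1 kcal/mol to +2.2 kcal/mol; the step told here lies at the lower end of that range. With only the electronic barrier of a further step in hand: add 1.8 kcal/mol, keep 1.7 kcal/mol as margin; at least four of five counted steps lay inside. 29.6 kcal/mol plus 1.8 kcal/mol makes 31.4 kcal/mol; computed: 29.7 kcal/mol; the gap, 1.7 kcal/mol, lies inside the margin.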